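Question: how high is the barrier, and what does the transition state look like, when the two molecules in `C1CC1[C:1]#[N+:5][O-:9].CO/[CH:3]=[CH:2]/C#N>>CO[C@H:3]1[O:9][N:5]=[C:1](C2CC2)[C@@H:2]1C#N` join to a ring?

The forecaster could see the two drawn structures, the list of bonds that change, the level and the medium. It could see no energy, no length and no bond order from the calculation. To fix the names: partner A is `[O-:9][N+:5]#[C:1]C1CC1`, which bears C1, N5 and O9, and partner B is `CO/[CH:3]=[CH:2]/C#N`, which bears C2 and C3. As drawn, C1 carries a cyclopropyl group, C2 carries a cyano group and C3 carries a methoxy group. C1-C2 forms and O9-C3 forms, so a five-membered ring closes in the product.

The forecaster reasoned that additions of this type should have barriers within an ordinary range for such dipoles. It reasoned that the linear partner would give up little on bending and that the reaction would release much energy. The cyclopropyl group on C1 was expected to push the barrier slightly upward. For the geometry, the forecaster argued that overlap between C1 and C2 would be the stronger one, so the carbon-carbon distance should be the shorter of the two. The forecaster thought that the carbon-oxygen contact would be slowed by the methoxy-bearing carbon and by the weaker oxygen terminus, so that this distance should be the longer one. From the expected release of energy the forecaster inferred that the saddle point should lie early on the path.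

Now the calculation, beginning with geometry. At the saddle point the reacting atoms form a ring of five atoms, and the path runs in one stage. The optimised saddle point has C1-C2 at 2.19 Å at the transition state. On this carbon-carbon distance, the forecast of 2.15 Å for C1-C2 is 0.04 Å shorter than the calculated value and counts as a hit. The other new contact appears with O9-C3 at 2.27 Å. The forecast of 2.45 Å for O9-C3 is 0.18 Å longer than the calculated value. For scale, the finished ring has C1-C2 at 1.52 Å at the product end of the path and O9-C3 at 1.43 Å.

How far have the bonds come? A convention is needed here: the charges are IAO charges and the bond orders are of Wiberg's kind, in the IAO basis, at B3LYP-D3(BJ)/def2-SVP. By this count, C1-C2 has made 30% of its change in bond order at the transition state, and O9-C3 has made 24% of its change in bond order. Over both, the two forming bonds have made 27% of their change in bond order on average. As to the place of the saddle point on the path, the blind forecast that the transition state would be early holds: this is an early transition state.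

The energies need a convention as well: unless something else is named, an energy here is an electronic energy at ωB97M-V/def2-TZVP on geometries from B3LYP-D3(BJ)/def2-SVP in the gas phase, and a barrier is counted from the separated molecules. The whole reaction comes with a -47.0 kcal/mol reaction energy in electronic energy between the separate, relaxed molecules of the two sides at ωB97M-V/def2-TZVP//B3LYP-D3(BJ)/def2-SVP in the gas phase. As for the two partners at the saddle point, the calculation finds that the electronic distortion energy of partner A at B3LYP-D3(BJ)/def2-SVP in the gas phase, 20.4 kcal/mol, is larger than that of partner B, 7.3 kcal/mol. At this level, bending the linear partner costs more than the forecaster expected. Beside these costs stands an electronic interaction energy of -20.1 kcal/mol between the two distorted partners at the transition state at B3LYP-D3(BJ)/def2-SVP in the gas phase. The saddle point itself comes with an 11.0 kcal/mol barrier in electronic energy above the separated molecules at ωB97M-V/def2-TZVP//B3LYP-D3(BJ)/def2-SVP in the gas phase. For this height, the blind forecast of 12.0 kcal/mol for the barrier in electronic energy above the separated molecules at ωB97M-V/def2-TZVP//B3LYP-D3(BJ)/def2-SVP in the gas phase lies 1.0 kcal/mol over the calculated value and counts as a hit.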